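The forecaster could see the structures, the bonds that change, the level, the medium and the question asked. It could see no number of the calculation.

The step is drawn as `O=[c:6]1[o:9][c:4](-c2ccc(C3CCC3)s2)[n:1][s:2]1>>O=[C:6]=[O:9].c1cc([C:4]#[N+:1][S-:2])sc1C1CCC1`. The reactant holds a five-membered ring with a carbonyl oxygen outside it. Going round that ring one meets C4, N1, S2, C6 and O9. C4 carries a thienyl ring, and the thienyl ring carries a cyclobutyl group. Two ring bonds break, C4-O9 and S2-C6. Carbon dioxide leaves with C6 and O9, while C4, N1 and S2 stay on the thienyl ring as an open chain. In that chain the drawing puts a positive charge on N1 and a negative charge on S2.

The step drawn here, read from left to right, is a loss of carbon dioxide from a 1,3,4-oxathiazol-2-one to a nitrile sulfide.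

What should the climb cost? The forecaster reasoned that this ring opening would need strong heating. It expected the thienyl ring on C4 to help the opening. The forecaster thought that this ring would bear the positive character developing at N1 and C4. The cyclobutyl group was thought to be remote and only mildly donating. The forecaster concluded with one figure for the barrier.

Which bond should stretch more? The forecaster reasoned that S2-C6 would start as the longer and weaker bond and would stretch the most at the transition state. It argued that sulfur would take up negative charge readily. It also assumed that C6 would already be moving toward the linear geometry of carbon dioxide. C4-O9 was expected to be the shorter and stiffer bond and to stretch less. The forecaster concluded with one distance for each bond.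

Where on the path should the transition state lie? The forecaster expected a step that would cost energy overall, with both bonds stretched and the nitrile fragment straightening. It concluded that the transition state would be central.

Now to the calculation. The level is ωB97M-V/def2-TZVP//B3LYP-D3(BJ)/def2-SVP in the gas phase and the energies are given in electronic energy with zero-point energy, unless something else is named; a barrier is counted from the minimum at the reactant end of the path.

How much energy does the whole step take up? The calculation gives a reaction energy of 15.6 kcal/mol in electronic energy with zero-point energy between the minima at the two ends of the path at ωB97M-V/def2-TZVP//B3LYP-D3(BJ)/def2-SVP in the gas phase.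

And how high is the climb? On the geometries optimised at B3LYP-D3(BJ)/def2-SVP, the saddle point's and those of the minima on both sides, the barrier in electronic energy with zero-point energy above the minimum at the reactant end of the path in the gas phase comes to 31.5 kcal/mol at B3LYP-D3(BJ)/def2-SVP, 39.3 kcal/mol at M06-2X/6-31G(d), 35.9 kcal/mol at ωB97X-D/6-311+G(d,p), 38.5 kcal/mol at ωB97X-D/def2-SVP and 39.5 kcal/mol at ωB97M-V/def2-TZVP. The blind forecast of 33.0 kcal/mol for the barrier in electronic energy with zero-point energy above the minimum at the reactant end of the path at ωB97M-V/def2-TZVP//B3LYP-D3(BJ)/def2-SVP in the gas phase came out 6.5 kcal/mol too low.

How far apart have the ring atoms moved at the top of the climb? One of the breaking ring bonds goes from C4-O9 measuring 1.37 Å at the reactant end of the path to C4-O9 measuring 2.05 Å at the transition state. The forecast of 1.95 Å for C4-O9 came out 0.10 Å too short, which counts as a hit.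

The other goes from S2-C6 measuring 1.79 Å at the reactant end of the path to S2-C6 measuring 2.19 Å at the transition state. The forecast of 2.40 Å for S2-C6 came out 0.21 Å too long. The guess that S2-C6 would stretch the most does not hold: C4-O9 has stretched more.

Where has the charge gone by then? The charges are IAO charges and the bond orders are of Wiberg's kind, in the IAO basis, at B3LYP-D3(BJ)/def2-SVP. The sulfur atom goes from 0.35 e on S2 at the reactant end of the path to 0.11 e on S2 at the transition state. The carbon that leaves goes from 0.37 e on C6 at the reactant end of the path to 0.51 e on C6 at the transition state. The ring oxygen goes from -0.30 e on O9 at the reactant end of the path to -0.43 e on O9 at the transition state.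

How far has each bond come at the transition state? The two ring bonds show C4-O9 with a bond order of 0.27 and S2-C6 with a bond order of 0.53. Two other bonds show C4-N1 with a bond order of 2.19 and C6-O9 with a bond order of 1.54. Along the path the bonds change in one stage. Along the path C4-O9 changes before S2-C6. The saddle point carries a synchronicity of 0.80 at the transition state. C4-O9 stands at 74% of its change in bond order at the transition state, and S2-C6 stands at 49% of its change in bond order. On average the two breaking bonds stand at 62% of their change in bond order. The blind forecast that the transition state would be central does not hold: the transition state is late.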